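What happens to the acetyl group on this ring, and how high is the climb?

Let us start with the drawing, `C[C:1](=O)[C:4]1(C2CCC2)[CH:3]=[CH:6][CH:7]=[CH:2]1>>C[C:1](=O)[C@H:3]1[C:4](C2CCC2)=[CH:2][CH:7]=[CH:6]1`. C4 is the saturated ring carbon of the reactant. It carries two groups: the acetyl group, bound through its carbonyl carbon C1, and a cyclobutyl group. Its ring neighbours are C3 and C2, both drawn with a double bond and each bearing one hydrogen. In the drawn product, C3 is the saturated carbon, holding one hydrogen and the acetyl group, while the cyclobutyl group stays on C4. The ring has five carbons on both sides. C1-C3 forms and C1-C4 breaks. As drawn, C3-C6 drops to a single bond, C7-C2 drops to a single bond, C4-C2 rises to a double bond and C6-C7 rises to a double bond. As drawn, from left to right, this step is a [1,5]-sigmatropic shift of an acyl group around a cyclopentadiene ring.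

What would one expect from these structures alone? The forecaster reasoned that C1 could use the carbon-oxygen pi system to interact with the ring during transit. The forecaster pictured C1 bridging C3 and C4 symmetrically at the transition state. The two bond changes should then run in concert, with neither clearly ahead of the other. The forecaster expected a single concerted stage. The forecaster argued that the transition state should be central, since the two ends should be close in type and energy. The forecaster inferred the height of the barrier from the ease it assumed for acyl shifts over five-membered dienes.

Now let us follow the path. The level is B3LYP-D3(BJ)/def2-SVP in the gas phase, the energies are given in electronic energy and a barrier is counted from the minimum at the reactant end of the path, unless something else is named. By bond order is meant the Wiberg bond order in the IAO basis, by charge the IAO charge.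

Keep your eye on C1-C3 and C1-C4 during the climb. At 23% of the stretch of the path in which the bonds change, the electronic energy at B3LYP-D3(BJ)/def2-SVP in the gas phase is 9.1 kcal/mol above the minimum at the reactant end of the path, with C1-C3 at 2.19 Å (bond order 0.11), C1-C4 at 1.63 Å (0.81).

Where does the transition state lie? The transition state lies at 52% of the stretch of the path in which the bonds change. The blind forecast that the transition state would be central holds: judged by how far the bond changes have come at the transition state, 49% on average (under 40% early, over 60% late), the transition state is central; the per cent of the stretch says where it lies on the way, which is another measure.

And do C1-C3 and C1-C4 change together or one after the other? The blind forecast that the two bonds would change together along the path is left without a verdict here. C1-C3 is half changed at 55% of the stretch of the path in which the bonds change; C1-C4 is half changed at 50% of that stretch.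

How high is the saddle point? The calculation gives a barrier of 22.0 kcal/mol at ωB97M-V/def2-TZVP//B3LYP-D3(BJ)/def2-SVP in the gas phase, in electronic energy, above the minimum at the reactant end of the path. Along the path itself, the climb comes out as a barrier of 19.4 kcal/mol at B3LYP-D3(BJ)/def2-SVP in the gas phase, in electronic energy, above the minimum at the reactant end of the path. The blind forecast of 22.0 kcal/mol for the barrier in electronic energy above the minimum at the reactant end of the path at B3LYP-D3(BJ)/def2-SVP in the gas phase came out 2.6 kcal/mol too high.

On the shape of the profile, the blind forecast that the path would run in one stage holds: the path has a single stage.

Beyond the transition state, the atoms to look at are again C1, C3 and C4. At 99% of the stretch of the path in which the bonds change, the electronic energy at B3LYP-D3(BJ)/def2-SVP in the gas phase is 2.9 kcal/mol above the minimum at the reactant end of the path, with C1-C3 at 1.57 Å (bond order 0.88), C1-C4 at 2.28 Å (0.07). At 99% of that stretch the path is not yet at its end: the energy there lies 5.7 kcal/mol above the minimum at the product end of the path. Overall the calculation gives a -2.8 kcal/mol reaction energy at B3LYP-D3(BJ)/def2-SVP in the gas phase, in electronic energy, between the minima at the two ends of the path.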